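In `CC(C)C[C@@:1]1(C)[CH:4]=[CH:3][CH2:8][S:2]1(=O)=O>>CC(C)C/[C:1](C)=[CH:4]/[CH:3]=[CH2:8].O=[S:2]=O`, which bonds change, and how high is the barrier?

Let us start with the ring and read it atom by atom. It has five members: S2, C1, C4, C3 and C8. S2 carries two oxygens, each joined to it by a double bond, and it has two carbon neighbours, C1 and C8. These two neighbours differ. C1 holds a methyl group and an isobutyl group, and its other two bonds go to S2 and C4, so it bears no hydrogen and is a stereocentre. C8 is a methylene, joined to S2 and C3. Between them lie C3 and C4, each with one hydrogen, and the ring's only carbon-carbon double bond joins these two.

Now compare the two sides of the arrow. On the right stand two molecules, a diene and sulfur dioxide. S2 keeps both oxygens and has parted from both carbons, so C1-S2 breaks and C8-S2 breaks. The backbone of the diene runs C1, C4, C3, C8, in the order the ring had them. The double bonds now stand at the two ends of that backbone, and the bond in the middle is single. The methyl and isobutyl groups stay on C1, and C8 has become a terminal methylene. C1 is no longer a stereocentre; the drawing instead fixes the geometry of the double bond at C1 and C4, with the isobutyl group trans to C3. The calculation treats all of this as one step, with one saddle point between the ring and the two products. That leaves the height of the saddle point.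

Energies are electronic, at B3LYP-D3(BJ)/def2-SVP; the barrier is counted from the minimum at the reactant end of the path; each number in a solvent rests on single points at the gas-phase geometries and is set against the gas phase; 0.5 kcal/mol or less counts as about the same. For the loss of sulfur dioxide from the ring, the calculation finds a barrier of 20.2 kcal/mol in the gas phase. In the conductor-like model acetonitrile raises the barrier by 0.2 kcal/mol and toluene raises it by 0.2 kcal/mol: both count as about the same as in the gas phase. In SMD acetonitrile raises the barrier by 0.2 kcal/mol and toluene leaves it unchanged to the tenth of a kcal/mol: both count as about the same as in the gas phase. The conductor-like model and SMD lie within 0.5 kcal/mol of each other in the barrier, for each solvent. Charges are IAO charges. The labelled atoms are the ring atoms as drawn, the sulfur S2 and the carbons C1, C3, C4 and C8, and at them C1-S2 breaks, C8-S2 breaks, C1-C4 rises to a double bond, C3-C8 rises to a double bond and C4-C3 drops to a single bond. The labelled atoms bear 0.57 e less charge, whatever its sign, at the transition state than at the reactant end of the path. Of every 100 steps computed alike whose labelled atoms bear over 0.10 e less charge, signs aside, at the transition state, acetonitrile in the conductor-like model lowers the barrier in 31, leaves it about the same in 37 and raises it in 32: this step is one of the 37 with about the same barrier; in SMD acetonitrile leaves this step's barrier about the same. On the same geometries the more reliable ωB97M-V/def2-TZVP gives this step a gas-phase barrier of 34.1 kcal/mol.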